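Which bonds have to be made and broken in `O=C1CC[N+:9](=[CH2:6])[N-:4]1.COC[CH:5]=[CH2:8]>>COC[C@H:5]1[CH2:6][N:9]2CCC(=O)[N:4]2[CH2:8]1`?

Two new bonds have to be made, C6-C5 and N4-C8, and the drawing has no bond that breaks outright.

The step drawn here, read from left to right, is a 1,3-dipolar cycloaddition of an azomethine imine to an alkene.

The azomethine imine `[CH2:6]=[N+:9]1CCC(=O)[N-:4]1` is a five-membered ring of a carbonyl carbon, two ring methylene carbons, N9 and N4. N9 carries the positive formal charge and a double bond to C6, a methylene carbon outside the ring. N4 carries the negative formal charge and stands between N9 and the carbonyl carbon. The alkene `[CH2:8]=[CH:5]COC` has a methylene end, C8, double-bonded to C5, and C5 bears one hydrogen and the methoxymethyl group.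

In the product `COC[C@H:5]1[CH2:6][N:9]2CCC(=O)[N:4]2[CH2:8]1`, C6-N9 drops to a single bond, C5-C8 drops to a single bond, and neither nitrogen carries a formal charge. A new five-membered ring of N9, C6, C5, C8 and N4 shares both nitrogens with the original ring. C5 is a stereocentre as drawn.

Every barrier is taken from the separated molecules; a solvent model enters by single points alone, on the geometries optimised in the gas phase; one level serves throughout, B3LYP-D3(BJ)/def2-SVP, and the energies are electronic.

For this step a barrier of 9.4 kcal/mol in a conductor-like polarizable continuum model of acetonitrile stands beside one of 8.7 kcal/mol in the SMD (solvation model based on density) continuum model of acetonitrile, and the shift is -0.7 kcal/mol.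

With 247 steps of this class counted, eight of ten shifts lie from -1.2 kcal/mol to -0.4 kcal/mol, around a median of -0.7 kcal/mol; this step belongs to those counted and lies within that span.

As for a further step of this class, the barrier in the SMD model of acetonitrile is estimated as the one in the conductor-like model of acetonitrile less 0.7 kcal/mol, in most cases within 0.5 kcal/mol, the farthest that the span runs from its median; the margin tells how well the one model's barrier can stand in for the other's, nothing on either model's accuracy; the margin of this class is larger than half of its median shift (0.5 kcal/mol against 0.7 kcal/mol): in eight of ten counted steps the barrier shifts the same way, by -1.2 kcal/mol at one end and -0.4 kcal/mol at the other.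

For the step at hand, 9.4 kcal/mol less 0.7 kcal/mol gives 8.7 kcal/mol, the very value computed in the SMD model of acetonitrile, to the tenth; the barrier in the conductor-like model of acetonitrile, left as it is, lies 0.7 kcal/mol from the value computed in the SMD model of acetonitrile.

How often such an estimate holds was counted on some computed cases of the class; for further cases it may hold less often.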